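`C[N:2]1[C:5](=[O:7])[C:1](=O)[CH:9]=[C:4]1c1ccc(C(=O)C(F)(F)F)cc1>>C/[N:2]=[C:4](\c1ccc(C(=O)C(F)(F)F)cc1)[CH:9]=[C:1]=O.[C-:5]#[O+:7]`

`C[N:2]1[C:5](=[O:7])[C:1](=[O:8])[CH:9]=[C:4]1c1ccc(-c2ccoc2)cc1>>C/[N:2]=[C:4](\c1ccc(-c2ccoc2)cc1)[CH:9]=[C:1]=[O:8].[C-:5]#[O+:7]`

Each of the two reactions drawn here, read from left to right, is a loss of carbon monoxide from a pyrrole-2,3-dione to an imidoylketene.

The single change between the two structures is the substituent at one position of a benzene ring: the trifluoroacetyl member carries a trifluoroacetyl group there, a ketone carbonyl bearing a trifluoromethyl group, and the 3-furyl member carries the five-membered oxygen ring of a 3-furyl group. All else is common to the two. Each reactant is a five-membered ring of N2, C5, C1, C9 and C4. N2 bears a methyl group, C5 and C1 are adjacent carbonyl carbons, C9 bears a hydrogen and is double-bonded to C4, and C4 bears the benzene ring. The varied group stands on the ring carbon para to the one bonded to C4, so the benzene ring separates it from the reacting atoms: it sits on none of them and next to none of them. In both members N2-C5 and C5-C1 break, two bonds, and C5 leaves the ring with its oxygen O7. No new bond forms between separate atoms. C5-O7 becomes the triple bond of carbon monoxide. N2-C4 rises to a double bond, C9-C4 drops to a single bond, and C1-C9 rises to a double bond. The products in each case are carbon monoxide and an open-chain imidoylketene, in which N2 is an imine nitrogen on C4 and the substituted benzene ring remains on C4.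

The energies in both media rest on the geometries optimised in the gas phase; the numbers compared are electronic energies at B3LYP-D3(BJ)/def2-SVP; two barriers that lie 1.0 kcal/mol or less apart count as too close to call; either member's barrier starts from the reactant at its lowest located minimum. In the gas phase the calculation gives 44.8 kcal/mol for the trifluoroacetyl member and 45.7 kcal/mol for the 3-furyl member, a gap of 0.9 kcal/mol: too close to call. In a conductor-like polarizable continuum model of acetonitrile one finds a barrier of 50.1 kcal/mol for the trifluoroacetyl member and of 51.2 kcal/mol for the 3-furyl member; the trifluoroacetyl member's is the lower by 1.1 kcal/mol. The barriers move by +5.3 kcal/mol for the trifluoroacetyl member and by +5.5 kcal/mol for the 3-furyl member between the gas phase and the conductor-like model of acetonitrile; with its sign, as the 3-furyl member's barrier less the trifluoroacetyl member's, the gap reads +0.9 kcal/mol and then +1.1 kcal/mol: a move of 0.2 kcal/mol. Taking the counted pairs of the class together, 202 pairs of 139 reactions, a barrier's move has a median size of 5.0 kcal/mol, a gap's move one of 0.7 kcal/mol, and eight of ten gaps move by no more than 1.6 kcal/mol; 139 of the pairs have a gap that is called in the gas phase: in the conductor-like model of acetonitrile the order is kept in 125 of these, turned round in none and too close to call in 14; the count holds this pair too. Turning to a further pair of the class, carry the gap over from the gas phase to the conductor-like model of acetonitrile unchanged and allow 1.6 kcal/mol, which covers eight cases of ten; a single barrier is another matter: its median move, 5.0 kcal/mol, is at least twice the gap's, 0.7 kcal/mol; what is counted is how the change of medium carries through a pair, not the error of the continuum model. For this pair the gap's move is 0.2 kcal/mol: within the 1.6 kcal/mol of eight in ten; and an order that cannot be called in the gas phase is called in the conductor-like model of acetonitrile: the lower barrier is the trifluoroacetyl member's.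

How often such an estimate holds was counted on some computed cases of the class; for further cases it may hold less often.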